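In `FC(F)[C:6]([O:8][CH2:4][CH:1]=[CH2:3])=[S:9]>>FC(F)[C:6](=[O:8])[S:9][CH2:3][CH:1]=[CH2:4]`, the bond to be made is S9-C3 and the bond to be broken is O8-C4. The step drawn here, read from left to right, is a concerted [3,3] rearrangement of an O-allylic thiono compound to the S-allylic thiolo compound. The reactant `[CH2:3]=[CH:1][CH2:4][O:8][C:6](=[S:9])C(F)F` is built around C6, which bears a difluoromethyl group and carries S9 by a double bond and O8 by a single bond. O8 holds the allyl chain at its methylene carbon C4, which is joined to the methine carbon C1, and C1 is joined by a double bond to the terminal methylene carbon C3. In the same step C6-O8 rises to a double bond, S9-C6 drops to a single bond, C4-C1 rises to a double bond and C1-C3 drops to a single bond. The product `[CH2:4]=[CH:1][CH2:3][S:9][C:6](=[O:8])C(F)F` has a carbonyl group at C6, and S9 now bears the allyl chain through C3, with C4 as its terminal methylene carbon. On geometries from B3LYP-D3(BJ)/def2-SVP throughout: electronic energies in the gas phase, with barriers from the reactant at its lowest located minimum. The barrier of this step: 29.0 kcal/mol at B3LYP/def2-SVP; 26.6 kcal/mol at B3LYP-D3(BJ)/def2-SVP; the move, -2.4 kcal/mol. The class's own record, 201 steps computed alike: a median move of -2.2 kcal/mol, eight of ten from -3.5 kcal/mol to -1.0 kcal/mol: this step lies inside that span. For a next step of this class computed alike, add the class's median to its barrier at B3LYP/def2-SVP and allow 1.3 kcal/mol either way for the barrier at B3LYP-D3(BJ)/def2-SVP: eight of ten or more of the counted steps lay inside. Left as it stands, this step's 29.0 kcal/mol at B3LYP/def2-SVP lies 2.4 kcal/mol from its barrier at B3LYP-D3(BJ)/def2-SVP; the class's median added gives a sum of 26.8 kcal/mol, 0.2 kcal/mol away: within the allowance. The 201 steps counted include this step.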